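How far apart do the two kinds of calculation put the barrier of this step, and what do I allow for on a next step of its class?

Let us read the drawing: `CCC/[C:1](C)=[S+:9]/[O-:2].c1coc([C:7]#[CH:8])n1>>CCC[C@@:1]1(C)[S:9][O:2][CH:8]=[C:7]1c1ncco1`. As drawn, from left to right, this step is a 1,3-dipolar cycloaddition of a sulfine (a thiocarbonyl oxide) to an alkyne.

Take the sulfine, `CCC/[C:1](C)=[S+:9]/[O-:2]`, atom by atom. Its carbon end, C1, carries a propyl group and a methyl group, has no hydrogen, and is joined by a double bond to S9. The sulfur S9 carries the formal positive charge and has O2 as its singly bonded neighbour, and O2 carries the formal negative charge. C1, S9 and O2 make a chain of three atoms, and its two ends, C1 and O2, are the atoms that take up new bonds.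

The alkyne, `[CH:8]#[C:7]c1ncco1`, has a carbon-carbon triple bond between C7 and C8. C8 is the terminal carbon and carries one hydrogen. C7 carries an oxazole ring, a five-membered ring with one oxygen and one nitrogen, attached through the ring carbon that stands between those two atoms.

The drawing joins C1 to C7, the carbon with the ring on it, and O2 to C8, the carbon with the hydrogen on it. Two bonds form: C1-C7 and O2-C8. The C1-S9 bond drops to a single bond, and C7-C8 drops to a double bond.

The product, `CCC[C@@:1]1(C)[S:9][O:2][CH:8]=[C:7]1c1ncco1`, holds a new five-membered ring of C1, C7, C8, O2 and S9, and the formal charges are gone. C1 is now a stereocentre bearing the propyl group, the methyl group, S9 and C7. C7 bears the oxazole ring, C8 bears its hydrogen and O2, and S9 has single bonds to C1 and O2.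

Electronic energies in the gas phase, barriers from the separated molecules; both levels on geometries from B3LYP-D3(BJ)/def2-SVP. At B3LYP-D3(BJ)/def2-SVP this step's barrier is 8.7 kcal/mol, at ωB97M-V/def2-TZVP 19.7 kcal/mol: a move by +11.0 kcal/mol. The 571 steps of its class computed alike show +10.5 kcal/mol in the median for that change, eight of ten between +9.4 kcal/mol and +11.6 kcal/mol: this step lies inside that span. The barrier at B3LYP-D3(BJ)/def2-SVP with the class's median added came within 1.1 kcal/mol of the barrier at ωB97M-V/def2-TZVP in eight of ten or more of these steps: allow for as much on a next step of the class. For this step too the sum came within the allowance: 19.2 kcal/mol, 0.5 kcal/mol from its barrier at ωB97M-V/def2-TZVP; without the median added the miss is 11.0 kcal/mol; this step is one of the 571 steps counted.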